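Which groups sit at the reacting atoms of `CO[B:2](OC)[CH2:1][C:5](c1ccoc1)=[O:7]>>CO[B:2](OC)[O:7][C:5](c1ccoc1)=[CH2:1]`? Boron B2 carries two methoxy groups and is bonded to the methylene carbon C1, which bears two hydrogens. C1 is joined to the carbonyl carbon C5. C5 holds O7 as its doubly bonded oxygen and also bears a furan ring, attached through a ring carbon that has no bond to the ring oxygen. One molecule goes in, and one isomer of it comes out; neither structure carries a formal charge.

As drawn, from left to right, this step is a 1,3-shift of boron from carbon to oxygen in an alpha-boryl ketone.

Which bonds change among C1, B2, C5 and O7? B2-C1 breaks and B2-O7 forms. C5-O7 drops to a single bond, and C1-C5 rises to a double bond.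

What is new in `[CH2:1]=[C:5]([O:7][B:2](OC)OC)c1ccoc1`? Boron now bears three oxygens and has lost its carbon neighbour, with O7 as the bridge between B2 and C5. The new carbon-carbon double bond ends in a terminal methylene group at C1.

Barriers from the reactant at its lowest located minimum, in electronic energy, in the gas phase, on geometries optimised at B3LYP-D3(BJ)/def2-SVP. From B3LYP-D3(BJ)/def2-SVP to B3LYP-D3(BJ)/def2-TZVP this step's barrier goes from 27.6 kcal/mol to 28.5 kcal/mol: by +0.9 kcal/mol. The moves of 88 steps computed alike in its class have the median +1.4 kcal/mol; the middle eight tenths reach from +0.6 kcal/mol to +1.8 kcal/mol: this step lies inside that span. Take what B3LYP-D3(BJ)/def2-SVP gives for the barrier of a next step computed alike, add the class's median, and the result estimates the B3LYP-D3(BJ)/def2-TZVP barrier within an allowance of 0.8 kcal/mol: eight of ten or more of the counted steps lay inside. With no median added, this step's two barriers, 27.6 kcal/mol and 28.5 kcal/mol, are 0.9 kcal/mol apart; adding the median gives 29.0 kcal/mol and leaves 0.5 kcal/mol: within the allowance. This step belongs to the 88 steps counted.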